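A: The bonds to make and break can be read off the drawn step, `CC(=O)O[CH2:6][C:5]1([N+:7](=[O:2])[O-:4])CCCCC1>>CC(=O)O[CH:6]=[C:5]1CCCCC1.[N:7](=[O:2])[OH:4]`: H6-O4 forms, H6-C6 breaks and C5-N7 breaks.
B: And the carbon framework?
A: C6-C5 rises to a double bond. H6 ends on O4, and the two products are `CC(=O)OC=C1CCCCC1` and `O=NO`.
A: As drawn, from left to right, this step is a five-centre loss of nitrous acid from a nitroalkane.
B: One saddle point joins these ends, then. How high is it, and which number gets the name barrier? What moves when the kind of energy changes, when the level changes, when the medium changes?
A: We need a convention first: unless the sentence names something else, read every energy as electronic energy at ωB97M-V/def2-TZVP on geometries from B3LYP-D3(BJ)/def2-SVP in the gas phase and every barrier as measured from the reactant at its lowest located minimum. In the calculation the step faces a barrier that comes to 51.8 kcal/mol in electronic energy above the reactant at its lowest located minimum at ωB97M-V/def2-TZVP//B3LYP-D3(BJ)/def2-SVP in the gas phase.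
B: That is the bare electronic energy. What does zero-point energy do to it?
A: The calculation finds a barrier that comes to 46.3 kcal/mol in electronic energy with zero-point energy above the reactant at its lowest located minimum at ωB97M-V/def2-TZVP//B3LYP-D3(BJ)/def2-SVP in the gas phase.
B: And enthalpy?
A: Here the step faces a barrier that comes to 46.8 kcal/mol in enthalpy above the reactant at its lowest located minimum at ωB97M-V/def2-TZVP//B3LYP-D3(BJ)/def2-SVP in the gas phase.
B: Before the next one, what exactly is the free energy of activation?
A: It is the difference between the transition state and the reactant that transition state theory puts into a rate constant. For this step the computed value is a barrier that comes to 45.7 kcal/mol in free energy (harmonic, 1 atm) above the reactant at its lowest located minimum at ωB97M-V/def2-TZVP//B3LYP-D3(BJ)/def2-SVP in the gas phase.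
B: Two choices remain there, the standard state and the low modes. What does each give?
A: The change of standard state brings a barrier that comes to 45.7 kcal/mol in free energy (harmonic, 1 M) above the reactant at its lowest located minimum at ωB97M-V/def2-TZVP//B3LYP-D3(BJ)/def2-SVP in the gas phase. The low modes alone bring a barrier that comes to 45.7 kcal/mol in free energy (low modes after Grimme, 1 atm) above the reactant at its lowest located minimum at ωB97M-V/def2-TZVP//B3LYP-D3(BJ)/def2-SVP in the gas phase, and both changes at once bring a barrier that comes to 45.7 kcal/mol in free energy (low modes after Grimme, 1 M) above the reactant at its lowest located minimum at ωB97M-V/def2-TZVP//B3LYP-D3(BJ)/def2-SVP in the gas phase.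
B: Now keep the geometries and change the level. What comes out?
A: With the saddle point and the minima on both sides kept as optimised at B3LYP-D3(BJ)/def2-SVP, the barrier in electronic energy above the reactant at its lowest located minimum in the gas phase comes to 49.3 kcal/mol at B3LYP-D3(BJ)/def2-SVP, 54.1 kcal/mol at M06-2X/6-311+G(d,p), 54.1 kcal/mol at M06-2X/def2-TZVP, 52.2 kcal/mol at ωB97X-D/6-311+G(d,p) and 51.8 kcal/mol at ωB97M-V/def2-TZVP.
B: How does each stand against the level of the geometries?
A: Taking them one at a time, from B3LYP-D3(BJ)/def2-SVP to M06-2X/6-311+G(d,p)//B3LYP-D3(BJ)/def2-SVP the barrier, counted from the reactant at its lowest located minimum, rises by 4.8 kcal/mol; both barriers are in electronic energy in the gas phase. Likewise, from B3LYP-D3(BJ)/def2-SVP to M06-2X/def2-TZVP//B3LYP-D3(BJ)/def2-SVP the barrier, counted from the reactant at its lowest located minimum, rises by 4.8 kcal/mol; both barriers are in electronic energy in the gas phase. For the third, from B3LYP-D3(BJ)/def2-SVP to ωB97X-D/6-311+G(d,p)//B3LYP-D3(BJ)/def2-SVP the barrier, counted from the reactant at its lowest located minimum, rises by 2.9 kcal/mol; both barriers are in electronic energy in the gas phase.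
B: And the medium?
A: There are four cases. Going from the gas phase to a conductor-like polarizable continuum model of acetonitrile at B3LYP-D3(BJ)/def2-SVP, in electronic energy, moves the barrier, counted from the reactant at its lowest located minimum, by 0.7 kcal/mol: the two values count as about the same, and going from the gas phase to the SMD (solvation model based on density) continuum model of acetonitrile at B3LYP-D3(BJ)/def2-SVP, in electronic energy, moves the barrier, counted from the reactant at its lowest located minimum, by 0.3 kcal/mol: the two values count as about the same. Going from the gas phase to a conductor-like polarizable continuum model of toluene at B3LYP-D3(BJ)/def2-SVP, in electronic energy, moves the barrier, counted from the reactant at its lowest located minimum, by 0.3 kcal/mol: the two values count as about the same, and going from the gas phase to the SMD (solvation model based on density) continuum model of toluene at B3LYP-D3(BJ)/def2-SVP, in electronic energy, moves the barrier, counted from the reactant at its lowest located minimum, by 0.2 kcal/mol: the two values count as about the same.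
B: Where does the step lead?
A: The path closes on a 19.8 kcal/mol reaction energy in electronic energy between the minima at the two ends of the path at B3LYP-D3(BJ)/def2-SVP in the gas phase. It also closes on a 17.1 kcal/mol reaction energy in electronic energy between the minima at the two ends of the path at ωB97M-V/def2-TZVP//B3LYP-D3(BJ)/def2-SVP in the gas phase.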